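`C[C:4](=[CH2:5])[C-:7](c1ccccc1F)[N+:3](C)=[CH2:2]>>C[C:4]1=[C:7](c2ccccc2F)[N:3](C)[CH2:2][CH2:5]1`

`CCC[C-:7]([C:4](C)=[CH2:5])[N+:3](C)=[CH2:2]>>CCC[C:7]1=[C:4](C)[CH2:5][CH2:2][N:3]1C`

Taken from left to right as drawn, each of the two reactions is a 1,5-electrocyclisation of a C-vinyl azomethine ylide.

The two structures differ at one position: C7 bears a 2-fluorophenyl group in the 2-fluorophenyl member and a propyl group in the propyl member. On the left-hand side of each reaction stands an open chain of five atoms, C2, N3, C7, C4 and C5, with a formal negative charge on C7 and a formal positive charge on N3. Its two ends are methylene carbons, C2 double-bonded to N3 and C5 double-bonded to C4. On the right-hand side these five atoms make up an uncharged five-membered ring. For both members, C2-C5 is the new bond that closes this ring. N3-C2 drops to a single bond, C4-C5 drops to a single bond, and C7-C4 rises to a double bond. The changed group sits directly on C7 on each side: on the carbon with the formal negative charge at the left, on a ring carbon of the C7-C4 double bond at the right. C7 is bonded to neither C2 nor C5, which places the group further off from that new bond. In the 2-fluorophenyl member, fluorine stands on the phenyl carbon next to the one bonded to C7; the propyl group is joined to C7 through its terminal carbon.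

The structures of reactants and products were optimised once, at B3LYP-D3(BJ)/def2-SVP, and their harmonic frequencies come from that level too; two reaction energies within 1.0 kcal/mol of each other are too close to call; otherwise the more negative one is named as the lower; the four reaction energies are computed at B3LYP-D3(BJ)/def2-SVP for the gas phase; either member's reaction energy is a difference between the reactant and the product, each at its lowest located minimum: right-hand side less left-hand side; a molecule's zero-point-corrected energy takes in, beside the electronic energy, the energy that its harmonic vibrations keep at absolute zero.

The reaction energies in electronic energy are -42.9 kcal/mol (the 2-fluorophenyl member) and -45.6 kcal/mol (the propyl member): the propyl member is lower in reaction energy by 2.7 kcal/mol.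

In the zero-point-corrected energy the 2-fluorophenyl member shows a reaction energy of -40.8 kcal/mol, the propyl member one of -43.7 kcal/mol; the two differ by 2.9 kcal/mol, with the propyl member the lower.

The difference, the propyl member's reaction energy less the 2-fluorophenyl member's, is itself a reaction energy: that of a formal exchange, the propyl member's reaction run forwards and the 2-fluorophenyl member's run backwards.

Between electronic energy and the zero-point-corrected energy the shifts in reaction energy are +2.1 kcal/mol for the 2-fluorophenyl member, +1.9 kcal/mol for the propyl member; the difference was -2.7 kcal/mol and becomes -2.9 kcal/mol: a change of 0.2 kcal/mol.

For this class the count runs over 154 pairs, which draw on 112 reactions: by size, reaction energies shift by 2.1 kcal/mol in the median and differences change by 0.2 kcal/mol; eight in ten differences change by no more than 0.5 kcal/mol; ranking is possible in electronic energy for 132 pairs: in the zero-point-corrected energy the ranking comes out the same in 128, opposite in none, too close to call in 4; this pair is one of the pairs counted for the class.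

If a pair is a new one of this class, the difference in the zero-point-corrected energy can be put equal to the one in electronic energy, a rule that is off by 0.5 kcal/mol or less eight times out of ten; the lower member stays the lower in 128 of 132 pairs that can be ranked; a difference changes by 0.2 kcal/mol in the median, a reaction energy on its own shifts by 2.1 kcal/mol: at least twice as much; the counts compare one setting with the other and give no verdict on the harmonic treatment.

This pair: a change of 0.2 kcal/mol in the difference, within the 0.5 kcal/mol that covers eight pairs in ten; in electronic energy as in the zero-point-corrected energy, the lower reaction energy belongs to the propyl member.

How often such an estimate holds was counted on some computed cases of the class; for further cases it may hold less often.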